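Let us put on the board what the forecaster could see, and what not. It had the drawn reaction, `[H]/N=[C:3](O)/[CH:9]=[C:1](/C)[O:7]O>>C[C:1]#[CH:9].[H]/N=[C:3](\O)[O:7]O`, the list of bonds that change, and the method. It had no number from the calculation.

We read the structures ourselves before anything else. The reactant `[H]/N=[C:3](O)/[CH:9]=[C:1](/C)[O:7]O` is a single chain. C3 is the carbon that bears the imine nitrogen and a hydroxyl group. C9 sits next to it and is doubly bonded to C1. C1 bears a methyl group and the hydroperoxy oxygen O7. On the product side we have two molecules, `C[C:1]#[CH:9]` and `[H]/N=[C:3](\O)[O:7]O`. Between the two pictures C3-O7 forms, C3-C9 breaks and C1-O7 breaks. In the drawing the double bond between C1 and C9 becomes a triple bond. The four reacting atoms C3, C9, C1 and O7 make a ring of four atoms at the transition state.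

Now the forecast. The forecaster reasoned that a four-membered transition state would have poor orbital overlap and that two strong bonds to trigonal carbons would have to be given up. It expected this to make the barrier high. The forecaster thought that an electrophilic C3, open to attack by a lone pair on O7, should ease the cost somewhat. It reasoned that cleaving the vinylic bond at C1 and bending C9 and C1 toward linearity would remain expensive. The forecaster judged the step to be energetically unfavourable, so it expected a transition state that looks like the products. It pictured C3-C9 as substantially stretched there. The forecaster thought that O7 would be fairly close to C3, but that the small ring should keep that contact well beyond a full single bond.

The energies are electronic energies at B3LYP-D3/TZVP in the gas phase, each side as the set optimised it, each molecule on its own: the energies and the saddle point come from the RGD1 data set, which assigned the saddle point to this reaction with a trained classifier and reports no path followed from it at a DFT level. Ours are the bond orders (Wiberg, IAO basis) and the IAO charges, at B3LYP-D3(BJ)/def2-SVP on the set's geometries.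

We take geometry before energy, and we take the new bond as our opening question. The optimised saddle point has C3-O7 measuring 1.57 Å at the transition state. For this distance, the forecast of 1.75 Å for C3-O7 came out 0.18 Å too long. Next to it in the ring we find C3-C9 measuring 1.78 Å. The forecast of 2.10 Å for C3-C9 came out 0.32 Å too long. The third changing contact completes the ring, with C1-O7 measuring 2.01 Å.

How far has each bond come in bond order? In the computed bond orders, C3-O7 stands at 68% of its change in bond order, and C3-C9 stands at 45% of its change in bond order. For the vinylic oxygen bond, C1-O7 stands at 71% of its change in bond order. Setting the carbon-carbon cleavage beside each of the others: at the transition state, C3-C9 is less advanced than C3-O7, and at the transition state, C1-O7 is further along than C3-C9. Over the set, on average the three forming and breaking bonds stand at 61% of their change in bond order at the transition state. On the look of the transition state, the blind forecast that the transition state would be late holds: the saddle point is late.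

Now the energies. The two products stand against the reactant with a reaction energy of 36.4 kcal/mol. For the way back we have a reverse barrier above the separate products that comes to 50.2 kcal/mol. In the forward direction the calculation gives an 86.5 kcal/mol barrier above the reactant. Against that number, the blind forecast of 82.0 kcal/mol for the barrier came out 4.5 kcal/mol too low.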